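Student: How do I think through this step from the drawing alone, and how high is its barrier?

Tutor: Look at the drawing with me: `COc1ccc(N(C)c2nn[n:8]c3ccccc23)cc1.C=C[CH2:4][Br:1]>>C=C[CH2:4][n+:8]1nnc(N(C)c2ccc(OC)cc2)c2ccccc21.[Br-:1]`. The substrate has a fused ring of six atoms, with three nitrogens in a row. N8 stands at one end of that row, bonded to a ring-fusion carbon on one side and to the middle nitrogen on the other. At the opposite end of the row, a ring carbon bears an amino nitrogen with a methyl group and a methoxyphenyl ring. In the allyl bromide, C4 is a methylene carbon bonded to Br1 and to the vinyl group.

The change drawn is an SN2 attack on an alkyl halide by the ring nitrogen of a pyridine-type heteroarene.

Two bonds change: N8-C4 forms and C4-Br1 breaks. In the product, N8 is a cationic ring nitrogen and Br1 is a bromide anion. So let us ask what the transition state looks like. How long are these two bonds there, and what angle do the three reacting atoms make?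

Take the reactant first, which has C4-Br1 measuring 1.96 Å at the reactant end. The optimised saddle point has 1.89 Å for N8-C4 and 2.62 Å for C4-Br1 in the transition state. Its three reacting atoms show an angle N8-C4-Br1 of 168° at the saddle. The product has an N8-C4 distance of 1.49 Å at the path's end.

Lengths are one measure, and bond orders are another. For those numbers, note that GFN2-xTB supplied the Wiberg bond orders and the charges. What are the two bond orders at the saddle point? The calculation finds an N8-C4 bond order of 0.46 in the transition structure and a C4-Br1 bond order of 0.33.

Which partner gives electrons? The substrate has given up charge at the transition state, and the allyl bromide has taken up charge at the transition state.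

That leaves your second question: how high does the barrier lie?

Both energies and geometries were obtained with a neural network potential, OrbMol v2.

For the energy, barriers start from the separated molecules, in gas-phase electronic energy, except where stated.

This step comes out with a barrier of 26.3 kcal/mol. The path was traced from one initial conformer. The potential stands in for ωB97M-V with def2-TZVPD.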